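`Cl[c:5]1c[c:4]([O:10][CH2:12][CH:3]=[CH2:8])[cH:11][cH:6][cH:7]1`

Which bonds have to change before anything can be said about energy? C11-C8 forms, and O10-C12 breaks. The starting ether is `Cl[c:5]1c[c:4]([O:10][CH2:12][CH:3]=[CH2:8])[cH:11][cH:6][cH:7]1`: the oxygen O10 sits on the ring carbon C4, and it carries the allyl chain C12, C3, C8. The product is `Cl[C:5]1=C[C:4](=[O:10])[C@H:11]([CH2:8][CH:3]=[CH2:12])[CH:6]=[CH:7]1`: here C11, the ring neighbour of C4, holds the chain through C8, and the chain is turned end for end. Inside the chain, C12-C3 rises to a double bond and C3-C8 drops to a single bond. C4-O10 rises to a double bond, so the ether oxygen ends as a carbonyl oxygen, and C11 becomes a carbon with four single bonds.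

What does the saddle point look like? Six of the nine labelled atoms form a ring there, in a chair shape, and a bond that changes lies outside that ring. The geometries of the saddle point and of the minima on both sides were optimised at B3LYP-D3(BJ)/def2-SVP in the gas phase; each of the remaining levels is a single point on those geometries.

How high is the barrier, and how does the number depend on the level that is named with it? Before any number, the convention has to be fixed: energies are given in electronic energy at B3LYP-D3(BJ)/def2-SVP in the gas phase, unless something else is named, and a barrier is counted from the reactant at its lowest located minimum.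

What do the levels give, taken one after another? In the calculation, on the geometries optimised at B3LYP-D3(BJ)/def2-SVP, the saddle point's and those of the minima on both sides, the barrier in electronic energy above the reactant at its lowest located minimum in the gas phase comes to 34.1 kcal/mol at B3LYP-D3(BJ)/def2-SVP, 31.9 kcal/mol at B3LYP-D3(BJ)/def2-TZVP, 43.1 kcal/mol at M06-2X/def2-SVP, 37.1 kcal/mol at PBE0-D3(BJ)/def2-SVP, 42.4 kcal/mol at ωB97M-V/def2-SVP and 41.9 kcal/mol at ωB97X-D/def2-SVP.

What separates the two sides of the step? The geometry's own level yields a reaction energy of 9.7 kcal/mol in electronic energy between the separate, relaxed molecules of the two sides at B3LYP-D3(BJ)/def2-SVP in the gas phase. With the other basis set the result is a reaction energy of 8.8 kcal/mol in electronic energy between the separate, relaxed molecules of the two sides at B3LYP-D3(BJ)/def2-TZVP//B3LYP-D3(BJ)/def2-SVP in the gas phase. Next stands a reaction energy of 12.3 kcal/mol in electronic energy between the separate, relaxed molecules of the two sides at M06-2X/def2-SVP//B3LYP-D3(BJ)/def2-SVP in the gas phase. Then comes a reaction energy of 9.2 kcal/mol in electronic energy between the separate, relaxed molecules of the two sides at PBE0-D3(BJ)/def2-SVP//B3LYP-D3(BJ)/def2-SVP in the gas phase. The two remaining levels give a reaction energy of 9.4 kcal/mol in electronic energy between the separate, relaxed molecules of the two sides at ωB97M-V/def2-SVP//B3LYP-D3(BJ)/def2-SVP in the gas phase and a reaction energy of 8.8 kcal/mol in electronic energy between the separate, relaxed molecules of the two sides at ωB97X-D/def2-SVP//B3LYP-D3(BJ)/def2-SVP in the gas phase.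

Which way, and by how much, does each level differ from the geometry's own in the barrier? Starting with the basis set, in electronic energy in the gas phase, the change from B3LYP-D3(BJ)/def2-SVP to B3LYP-D3(BJ)/def2-TZVP//B3LYP-D3(BJ)/def2-SVP lowers the barrier, counted from the reactant at its lowest located minimum, by 2.1 kcal/mol. In electronic energy in the gas phase, the change from B3LYP-D3(BJ)/def2-SVP to M06-2X/def2-SVP//B3LYP-D3(BJ)/def2-SVP raises the barrier, counted from the reactant at its lowest located minimum, by 9.0 kcal/mol. In electronic energy in the gas phase, the change from B3LYP-D3(BJ)/def2-SVP to PBE0-D3(BJ)/def2-SVP//B3LYP-D3(BJ)/def2-SVP raises the barrier, counted from the reactant at its lowest located minimum, by 3.0 kcal/mol. In electronic energy in the gas phase, the change from B3LYP-D3(BJ)/def2-SVP to ωB97M-V/def2-SVP//B3LYP-D3(BJ)/def2-SVP raises the barrier, counted from the reactant at its lowest located minimum, by 8.3 kcal/mol. In electronic energy in the gas phase, the change from B3LYP-D3(BJ)/def2-SVP to ωB97X-D/def2-SVP//B3LYP-D3(BJ)/def2-SVP raises the barrier, counted from the reactant at its lowest located minimum, by 7.8 kcal/mol.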